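Look at what sits on and next to the reacting atoms in `O=[C:7]1[CH:4]=[C:6](C2CC2)[C@@H:1]1F>>O=[C:7]=[CH:4]/[C:6](C1CC1)=[CH:1]\F`. As drawn, from left to right, this step is an electrocyclic ring opening of a cyclobutenone to a vinylketene.

You have a four-membered ring built from four carbons: C7, C4, C6 and C1. What does each of them carry? C7 is the carbonyl carbon, doubly bonded to its oxygen and singly bonded to C4 and C1. C4 carries one hydrogen and is doubly bonded to C6. C6 carries the cyclopropyl group, whose own three-membered ring is drawn intact on both sides of the arrow. C1 is the saturated carbon of the four-membered ring, a stereocentre as drawn, and it carries one hydrogen and one fluorine. Where does that leave the two groups? The fluorine stands on C1, directly bonded to the carbonyl carbon, and the cyclopropyl group stands on its other ring neighbour, C6.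

Now, which bonds change? Go round the ring and you will find that all four of its bonds do. C7-C1 breaks, and it is the one bond lost in this step. C7-C4 rises to a double bond. C6-C1 rises to a double bond. C4-C6 drops to a single bond.

What is new in the product? You now have an open chain with two new double bonds. C7 bears its oxygen and a double bond to C4, which makes the ketene end, while C1 bears its hydrogen and fluorine at the far alkene end, doubly bonded to C6.

Gas phase, electronic energies, barriers from the reactant at its lowest located minimum; the geometries come from B3LYP-D3(BJ)/def2-SVP. At M06-2X/def2-TZVP this step's barrier is 36.4 kcal/mol, at ωB97M-V/def2-TZVP 37.3 kcal/mol: a move by +0.9 kcal/mol. That move has a median of +0.8 kcal/mol in its class (578 steps computed alike) and runs from +0.4 kcal/mol to +1.2 kcal/mol in eight of ten: this step lies inside that span. In eight of ten or more of these steps the class's median, added to the barrier at M06-2X/def2-TZVP, gave the barrier at ωB97M-V/def2-TZVP to within 0.4 kcal/mol: on a next step of the class computed alike allow for that much. On this step itself 36.4 kcal/mol with the median added gives 37.2 kcal/mol, 0.1 kcal/mol from the 37.3 kcal/mol at ωB97M-V/def2-TZVP: within that allowance.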